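`CC(=O)OC[N+:4]([CH-:8][CH:7]=[CH2:6])=[CH2:2]`

An acetoxymethyl group sits on the nitrogen N4 and a vinyl group on C8 in the reactant, as drawn in `CC(=O)OC[N+:4]([CH-:8][CH:7]=[CH2:6])=[CH2:2]>>CC(=O)OC[N:4]1[CH:8]=[CH:7][CH2:6][CH2:2]1`. The step drawn here, read from left to right, is a 1,5-electrocyclisation of a C-vinyl azomethine ylide. N4 bears a formal positive charge and three carbon substituents. C2 is a methylene end, doubly bonded to N4, with two hydrogens and no further group. C8 stands between N4 and C7, and it carries one hydrogen and a formal negative charge. C7 carries one hydrogen and is doubly bonded to C6, the methylene end of the vinyl group. The methylene carbon of the acetoxymethyl group links N4 to the oxygen of an acetate, and the carbonyl and methyl groups of that acetate lie outside the five reacting atoms. Those five atoms, in the order C2, N4, C8, C7, C6, form an open chain with a methylene carbon at each end. The bond C2-C6 forms between these ends, and it is the one new bond of the step. In the same step, C8-C7 rises to a double bond, N4-C2 drops to a single bond, and C7-C6 drops to a single bond. The product, `CC(=O)OC[N:4]1[CH:8]=[CH:7][CH2:6][CH2:2]1`, is a dihydropyrrole: new in it is a five-membered ring, in which N4 is neutral and still bears the acetoxymethyl group, C8 and C7 each bear one hydrogen, and C2 and C6 are ring methylene carbons with two hydrogens each. The geometries come from B3LYP-D3(BJ)/def2-SVP; the barriers, electronic energies in the gas phase, count from the reactant at its lowest located minimum. +0.6 kcal/mol: by so much this step's barrier moves from B3LYP-D3(BJ)/def2-SVP, 9.4 kcal/mol, to B3LYP-D3(BJ)/def2-TZVP, 10.0 kcal/mol. Over 93 steps of the class, computed alike, that change has a median of +0.5 kcal/mol; its middle eight tenths run from +0.3 kcal/mol to +1.0 kcal/mol: this step lies inside that span. The class's median move, +0.5 kcal/mol, is small: what counts on a next step of this class computed alike is the allowance: the barrier at B3LYP-D3(BJ)/def2-SVP with the median added came within 0.5 kcal/mol of the barrier at B3LYP-D3(BJ)/def2-TZVP in eight of ten or more of these steps. This step's own sum, 9.9 kcal/mol, misses its barrier at B3LYP-D3(BJ)/def2-TZVP by 0.1 kcal/mol: within the allowance; taken as it is, the barrier at B3LYP-D3(BJ)/def2-SVP misses that at B3LYP-D3(BJ)/def2-TZVP by 0.6 kcal/mol; this step is one of the 93 steps counted.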